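`Clc1ccc[n:3]c1.Clc1ccc([C:7](=[O:6])[O:2][OH:8])cc1`

N3-O8 and H8-O6 to make, O8-H8 and O8-O2 to break, all in one drawing: `Clc1ccc[n:3]c1.Clc1ccc([C:7](=[O:6])[O:2][OH:8])cc1>>Clc1ccc[n+:3]([O-:8])c1.Clc1ccc([C:7]([OH:6])=[O:2])cc1`. The step drawn here, read from left to right, is an oxidation of a pyridine at nitrogen to its N-oxide by a peracid.

Left side, molecule by molecule. The pyridine is a six-membered ring with one ring nitrogen and a chlorine on a ring carbon. That nitrogen is N3; one ring carbon stands between it and the chlorine-bearing carbon. N3 has its two ring neighbours as its bonded partners, and it carries no hydrogen and no formal charge. The peracid has a benzene ring with two substituents para to each other: a chlorine and the peracid group. C7 is the carbonyl carbon of that group, bonded to a ring carbon, double-bonded to O6 and single-bonded to O2. From O2 the chain runs on to O8, and H8 stands at its end on O8.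

Right side. The pyridine has become the chloropyridine N-oxide: O8 has left O2 and stands on N3 as its third neighbour, with a formal plus charge on N3 and a formal minus charge on O8. Those are the sole formal charges on either side of the drawing. The peracid has become a chlorobenzoic acid. H8 passes from O8 to O6, and O6 is now the hydroxyl oxygen on C7. C7-O6 drops to a single bond, and O2-C7 rises to a double bond. O2, once the peroxide partner of O8, is the carbonyl oxygen of the acid.

Each reaction energy is taken between the separate, relaxed molecules of the two sides; all energies are electronic energies in the gas phase; both levels are run on one set of geometries, from B3LYP-D3(BJ)/def2-SVP. From B3LYP-D3(BJ)/def2-SVP to B3LYP-D3(BJ)/def2-TZVP this step's reaction energy goes from -25.5 kcal/mol to -24.5 kcal/mol; that is a shift of +1.0 kcal/mol. For this class (58 counted steps), the shift has its median at +0.9 kcal/mol; +0.8 kcal/mol to +1.5 kcal/mol holds eight of ten; among those counted, this step lies inside that span. For a further step of this class, add 0.9 kcal/mol to its reaction energy at B3LYP-D3(BJ)/def2-SVP to estimate the one at B3LYP-D3(BJ)/def2-TZVP, allowing 0.6 kcal/mol (how far the span above reaches from its median); the margin is on the shift between the two levels alone, not on how accurate either level is. On this step: -25.5 kcal/mol plus 0.9 kcal/mol gives -24.6 kcal/mol, against -24.5 kcal/mol at B3LYP-D3(BJ)/def2-TZVP; the difference, 0.1 kcal/mol, is inside the margin.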